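Bonds to make in `F[C:8]F.COC(=O)[C:6](Br)=[CH2:3]>>COC(=O)[C@:6]1(Br)[C:8](F)(F)[CH2:3]1`: C8-C3 and C8-C6, both new on the product side.

As drawn, from left to right, this step is an addition of a singlet carbene to an alkene (cyclopropanation).

The carbene partner is difluorocarbene, `F[C:8]F`: its carbon, C8, carries two fluorine atoms and no hydrogen. The alkene partner, `[CH2:3]=[C:6](Br)C(=O)OC`, is a methyl ester with a bromine on the carbon next to the carbonyl group. That carbon is C6: it holds the bromine, the ester group through its carbonyl carbon, and the double bond to C3. C3 is a methylene end with two hydrogens.

On the breaking side, no bond is gone outright and no atom leaves. C3-C6, the double bond of the alkene, drops to a single bond.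

The two partners end up as one molecule, `COC(=O)[C@@:6]1(Br)[CH2:3][C:8]1(F)F`, a cyclopropane whose three-membered ring is made of C3, C6 and C8. In that ring C8 has four bonds: two to fluorine, one to C3 and one to C6. C6 has four different neighbours, so it is a stereocentre, and the product is drawn as one configuration at that carbon.

One set of geometries, optimised at B3LYP-D3(BJ)/def2-SVP, serves both levels; each reaction energy is taken between the separate, relaxed molecules of the two sides; electronic energies in the gas phase are used throughout. The reaction energy of this step is -47.9 kcal/mol at B3LYP/def2-SVP, -51.4 kcal/mol at B3LYP-D3(BJ)/def2-SVP: the reaction energy shifts by -3.5 kcal/mol. In this class, with 134 steps counted, the median shift is -4.2 kcal/mol and eight of ten fall between -7.1 kcal/mol and -3.4 kcal/mol; among those counted, this step lies inside that span. Given a further step of the class, the class's rule gives that step's reaction energy at B3LYP-D3(BJ)/def2-SVP as the one at B3LYP/def2-SVP less 4.2 kcal/mol, with a margin of 2.9 kcal/mol, as far as that span reaches from the median; that margin is on the change of level alone. For this step the rule yields -47.9 kcal/mol less 4.2 kcal/mol, that is -52.1 kcal/mol; the value computed at B3LYP-D3(BJ)/def2-SVP is -51.4 kcal/mol; the two values lie 0.7 kcal/mol apart, inside the margin.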